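The bonds to be made in `C/[CH:3]=[N+:1](/C)[O-:7].C[C:2](C)=[CH:4]C(F)F>>C[C@@H:3]1[N:1](C)[O:7][C@@H:4](C(F)F)[C:2]1(C)C` are C3-C2 and O7-C4. C3-N1 drops to a single bond, and C2-C4 drops to a single bond. As drawn, from left to right, this step is a 1,3-dipolar cycloaddition of a nitrone to an alkene. On the nitrone, C3 carries a methyl group and N1 carries a second one; N1 bears a formal positive charge and O7 a formal negative charge, and the product has neither. On the alkene, C2 carries two methyl groups and C4 the difluoromethyl group.

The saddle point, optimised at B3LYP-D3(BJ)/def2-SVP, is endo, and its reacting atoms form a ring of five atoms. The minima on both sides were optimised at that level too, and each other level in this account is a single-point energy on those structures. How high is the barrier to this ring closure? What do the single points give for the same saddle point? And how far does each value lie from the one at the level of the optimisation?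

Unless something else is named, an energy here is an electronic energy at B3LYP-D3(BJ)/def2-SVP in the gas phase and a barrier is counted from the separated molecules. The step then has a 12.1 kcal/mol barrier at B3LYP-D3(BJ)/def2-SVP in the gas phase, in electronic energy, above the separated molecules. The series of single points opens with a 12.3 kcal/mol barrier at B3LYP-D3(BJ)/6-31G(d)//B3LYP-D3(BJ)/def2-SVP in the gas phase, in electronic energy, above the separated molecules. Next in the series comes a 13.8 kcal/mol barrier at M06-2X/6-31G(d)//B3LYP-D3(BJ)/def2-SVP in the gas phase, in electronic energy, above the separated molecules. The third single point yields an 11.4 kcal/mol barrier at PBE0-D3(BJ)/def2-SVP//B3LYP-D3(BJ)/def2-SVP in the gas phase, in electronic energy, above the separated molecules. The fourth brings a 14.5 kcal/mol barrier at ωB97X-D/def2-SVP//B3LYP-D3(BJ)/def2-SVP in the gas phase, in electronic energy, above the separated molecules. The fifth brings a 21.7 kcal/mol barrier at ωB97X-D/def2-TZVP//B3LYP-D3(BJ)/def2-SVP in the gas phase, in electronic energy, above the separated molecules.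

What separates the product from the two reactants? The optimisation's own level assigns the step a reaction energy of -28.7 kcal/mol at B3LYP-D3(BJ)/def2-SVP in the gas phase, in electronic energy, between the separate, relaxed molecules of the two sides. The series of single points begins here with a reaction energy of -29.8 kcal/mol at B3LYP-D3(BJ)/6-31G(d)//B3LYP-D3(BJ)/def2-SVP in the gas phase, in electronic energy, between the separate, relaxed molecules of the two sides. Then comes a reaction energy of -39.3 kcal/mol at M06-2X/6-31G(d)//B3LYP-D3(BJ)/def2-SVP in the gas phase, in electronic energy, between the separate, relaxed molecules of the two sides. The third entry is a reaction energy of -35.1 kcal/mol at PBE0-D3(BJ)/def2-SVP//B3LYP-D3(BJ)/def2-SVP in the gas phase, in electronic energy, between the separate, relaxed molecules of the two sides. The fourth is a reaction energy of -35.5 kcal/mol at ωB97X-D/def2-SVP//B3LYP-D3(BJ)/def2-SVP in the gas phase, in electronic energy, between the separate, relaxed molecules of the two sides. The fifth is a reaction energy of -27.2 kcal/mol at ωB97X-D/def2-TZVP//B3LYP-D3(BJ)/def2-SVP in the gas phase, in electronic energy, between the separate, relaxed molecules of the two sides.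

The barriers can now be set against the value at the level of the optimisation, in the same sequence. To begin, in electronic energy in the gas phase, the change from B3LYP-D3(BJ)/def2-SVP to B3LYP-D3(BJ)/6-31G(d)//B3LYP-D3(BJ)/def2-SVP moves the barrier, counted from the separated molecules, by 0.2 kcal/mol: the two values count as about the same. For the second single point, in electronic energy in the gas phase, the change from B3LYP-D3(BJ)/def2-SVP to M06-2X/6-31G(d)//B3LYP-D3(BJ)/def2-SVP raises the barrier, counted from the separated molecules, by 1.7 kcal/mol. For the third, in electronic energy in the gas phase, the change from B3LYP-D3(BJ)/def2-SVP to PBE0-D3(BJ)/def2-SVP//B3LYP-D3(BJ)/def2-SVP moves the barrier, counted from the separated molecules, by 0.7 kcal/mol: the two values count as about the same. For the fourth, in electronic energy in the gas phase, the change from B3LYP-D3(BJ)/def2-SVP to ωB97X-D/def2-SVP//B3LYP-D3(BJ)/def2-SVP raises the barrier, counted from the separated molecules, by 2.4 kcal/mol. Closing the sequence, in electronic energy in the gas phase, the change from B3LYP-D3(BJ)/def2-SVP to ωB97X-D/def2-TZVP//B3LYP-D3(BJ)/def2-SVP raises the barrier, counted from the separated molecules, by 9.6 kcal/mol.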